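Notes to self on what "the barrier" means for this cycloaddition, `CC(C)(C)OC(=O)[CH:9]=[N+:5]=[N-:2].CS[CH:6]=[CH2:1]>>CS[C@@H:6]1[C@@H:9](C(=O)OC(C)(C)C)[N:5]=[N:2][CH2:1]1`.

Start with the drawing. In `CC(C)(C)OC(=O)[CH:9]=[N+:5]=[N-:2]` the carbon C9 carries one hydrogen and the tert-butyl ester group, and it is joined to N5, which bears the formal positive charge. N2 is the terminal nitrogen with the formal negative charge. In `CS[CH:6]=[CH2:1]` the alkene carbon C6 carries the methylthio group, while C1 is the plain methylene end. In the product `CS[C@@H:6]1[C@@H:9](C(=O)OC(C)(C)C)[N:5]=[N:2][CH2:1]1` C9 is bonded to C6 and N2 to C1. That means C9-C6 forms and N2-C1 forms. C6-C1 drops to a single bond, and C9-N5 drops to a single bond as well. The product ring has five members, with the ester-bearing and the sulfur-bearing carbons as neighbours. At the transition state the reacting atoms form a ring of five atoms, and the ester carbonyl group is turned s-trans to the reacting C9-N5 double bond.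

Open questions. How high is the saddle point? Against which zero, in which kind of energy, with which method and in which medium is that height quoted? How far does the number move when only the method changes, or only the medium?

Convention for these notes: energies are given in electronic energy at ωB97M-V/def2-TZVP//B3LYP-D3(BJ)/def2-SVP in the gas phase, unless something else is named, and a barrier is counted from the separated molecules. With that fixed, the calculation finds a barrier of 18.7 kcal/mol in electronic energy above the separated molecules at ωB97M-V/def2-TZVP//B3LYP-D3(BJ)/def2-SVP in the gas phase.

Now keep the geometries and swap the method: on the geometries optimised at B3LYP-D3(BJ)/def2-SVP, the saddle point's and those of the minima on both sides, the barrier in electronic energy above the separated molecules in the gas phase comes to 13.8 kcal/mol at B3LYP-D3(BJ)/def2-SVP, 15.8 kcal/mol at PBE0-D3(BJ)/def2-TZVP, 17.7 kcal/mol at ωB97X-D/def2-SVP and 18.7 kcal/mol at ωB97M-V/def2-TZVP. Same saddle point, four numbers. Against the geometry's own method, in electronic energy in the gas phase, the change from B3LYP-D3(BJ)/def2-SVP to PBE0-D3(BJ)/def2-TZVP//B3LYP-D3(BJ)/def2-SVP raises the barrier, counted from the separated molecules, by 2.1 kcal/mol. Likewise, in electronic energy in the gas phase, the change from B3LYP-D3(BJ)/def2-SVP to ωB97X-D/def2-SVP//B3LYP-D3(BJ)/def2-SVP raises the barrier, counted from the separated molecules, by 3.9 kcal/mol.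

Finally the medium, method kept fixed. For the toluene models, going from the gas phase to a conductor-like polarizable continuum model of toluene at B3LYP-D3(BJ)/def2-SVP, in electronic energy, moves the barrier, counted from the separated molecules, by 0.9 kcal/mol, which counts as about the same, and going from the gas phase to the SMD (solvation model based on density) continuum model of toluene at B3LYP-D3(BJ)/def2-SVP, in electronic energy, moves the barrier, counted from the separated molecules, by 0.4 kcal/mol, which counts as about the same. For the first acetonitrile model, going from the gas phase to a conductor-like polarizable continuum model of acetonitrile at B3LYP-D3(BJ)/def2-SVP, in electronic energy, raises the barrier, counted from the separated molecules, by 1.7 kcal/mol. For the other acetonitrile model, going from the gas phase to the SMD (solvation model based on density) continuum model of acetonitrile at B3LYP-D3(BJ)/def2-SVP, in electronic energy, moves the barrier, counted from the separated molecules, by 0.6 kcal/mol, which counts as about the same.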